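In `C[C:5]1(C)[S:2][CH:8]=[CH:1][CH:6]=[C:9]1C(=O)C(F)(F)F>>C[C:5](C)=[C:9](C(=O)C(F)(F)F)/[CH:6]=[CH:1]\[CH:8]=[S:2]`, S2-C5 is the bond that has to be broken, and the bonds to be made are double bonds between atoms already joined. As drawn, from left to right, this step is a six-electron ring opening of a 2H-thiopyran, in which the bond from sulfur to the saturated ring carbon breaks, to an open-chain thiocarbonyl compound with a cis middle double bond. The reactant is a six-membered ring of one sulfur atom and five carbon atoms. In it S2 is bonded to C5 and C8, and C5 carries two methyl groups beside its bond to C9. C9 bears a carbonyl group whose carbon holds a trifluoromethyl group, and a double bond joins C9 to C6; the other ring double bond joins C1 to C8. On the product side S2-C8 rises to a double bond, and S2 is the sulfur of a thiocarbonyl group, with C8 carrying one hydrogen. C5-C9 rises to a double bond, and C5, with its two methyl groups, stands at the other end of the chain. C6-C1 rises to a double bond, with one hydrogen on each of its carbons. C9-C6 and C1-C8 each drop to a single bond. The carbonyl group branches off the open chain at C9. The comparison is of electronic energies in the gas phase; a reaction energy is the difference between the reactant and the product, each at its lowest located minimum; both levels are run on one set of geometries, from B3LYP-D3(BJ)/def2-SVP. From B3LYP-D3(BJ)/def2-SVP to ωB97M-V/def2-TZVP this step's reaction energy goes from 20.0 kcal/mol to 22.3 kcal/mol, a shift of +2.3 kcal/mol. Within the class, over 290 counted steps, the median shift is +5.6 kcal/mol and eight of ten fall between +3.8 kcal/mol and +7.0 kcal/mol; this step is among those counted and lies under that span. For a further step of this class, add 5.6 kcal/mol to its reaction energy at B3LYP-D3(BJ)/def2-SVP to estimate the one at ωB97M-V/def2-TZVP, with a margin of 1.8 kcal/mol, as far as that span reaches from the median; that margin is on the change of level alone. Worked on this step, 20.0 kcal/mol plus 5.6 kcal/mol makes 25.6 kcal/mol, where ωB97M-V/def2-TZVP gives 22.3 kcal/mol, 3.3 kcal/mol away, outside the margin.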